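I start with what is drawn. The cyanomethyl member is `C[C:1]#[N+:8][CH2-:6].C[C:7](CC#N)=[CH2:3]>>C[C:1]1=[N:8][CH2:6][C@@:7](C)(CC#N)[CH2:3]1`. One reactant, `[CH2-:6][N+:8]#[C:1]C`, stays the same in both members. The other reactant is `[CH2:3]=[C:7](C)CC#N` in the cyanomethyl member and `[CH2:3]=[C:7](C)Oc1ccccc1` in the phenoxy member. I read the atoms off. C7 carries a methyl group and the group that varies. C3 is the bare methylene end of the double bond. C1 carries a methyl group, and C6 is a methylene.

C1 bonds to C3, and C6 bonds to C7. The C3-C7 double bond drops to a single bond, and the C1-N8 triple bond drops to a double bond. The product is a five-membered ring. I fix the place of the change now: it sits directly on C7, an atom that gains a bond. In the cyanomethyl member, a methylene stands between C7 and the cyano group. In the phenoxy member, an oxygen links C7 to the phenyl ring.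

Now the expectation from the structures. The forecaster reasoned that C6 would be the nucleophilic end of the shared reactant and C1 the electrophilic end. The forecaster thought the cyanomethyl group could not conjugate with the double bond and would leave the alkene close to neutral. The forecaster argued that the phenoxy oxygen would donate its lone pair into the double bond. That donation should push electron density onto C3 and widen the dominant orbital gap. The forecaster mistakenly thought that C6 would then have to attack a carbon already rich in electrons, but C6 bonds to C7, not to the electron-rich C3. The forecaster concluded that the cyanomethyl member would have the lower barrier and named a gap.

Unless something else is named, an energy here is an electronic energy at ωB97M-V/def2-TZVP on geometries from B3LYP-D3(BJ)/def2-SVP in the gas phase and a barrier is counted from the separated molecules. Concerning the two barriers, the blind forecast that the cyanomethyl member would have the lower barrier holds: the barrier in electronic energy above the separated molecules at ωB97M-V/def2-TZVP//B3LYP-D3(BJ)/def2-SVP in the gas phase for the phenoxy member, 11.0 kcal/mol, is higher than that for the cyanomethyl member, 6.4 kcal/mol. As for the size of the gap, the blind forecast of 2.0 kcal/mol for the gap by which the cyanomethyl member would lie below the other, both barriers taken in electronic energy above the separated molecules at ωB97M-V/def2-TZVP//B3LYP-D3(BJ)/def2-SVP in the gas phase, came out 2.6 kcal/mol too small. With the group on C7 changed, the barrier in electronic energy above the separated molecules at ωB97M-V/def2-TZVP//B3LYP-D3(BJ)/def2-SVP in the gas phase of the phenoxy member lies 4.6 kcal/mol above that of the cyanomethyl member.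

I go to the transition states now. By bond order is meant the Wiberg bond order in the IAO basis, by charge the IAO charge, at B3LYP-D3(BJ)/def2-SVP. I take the two new bonds one at a time, starting from C6-C7, which ends on the carbon with the changed group. Then I ask about C1-C3. At the transition state of the cyanomethyl member, C1-C3 and C6-C7 are about equally far along. C1-C3 and C6-C7 are about equally far along at the transition state of the phenoxy member. The two members are about the same in the share of its change in bond order that C1-C3 has made and the share of its change in bond order that C6-C7 has made, all at the transition state. The transition state is early in both members.

Charges come next, starting at the changed carbon. The charge on C7 at the transition state of the phenoxy member, 0.16 e, is more positive than that at the transition state of the cyanomethyl member, -0.02 e. Its partner in the new bond is C6. The charge on C6 at the transition state of the cyanomethyl member, -0.28 e, is more negative than that at the transition state of the phenoxy member, -0.25 e. I cross to the other new bond. The charge on C3 at the transition state of the cyanomethyl member, -0.31 e, is more positive than that at the transition state of the phenoxy member, -0.34 e. At its other end, the cyanomethyl member shows 0.08 e on C1 at the transition state of the cyanomethyl member, and the phenoxy member shows 0.06 e on C1 at the transition state of the phenoxy member.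

I move on to where the step ends. The reaction energy in electronic energy between the separate, relaxed molecules of the two sides at ωB97M-V/def2-TZVP//B3LYP-D3(BJ)/def2-SVP in the gas phase for the cyanomethyl member, -78.8 kcal/mol, is lower than that for the phenoxy member, -74.4 kcal/mol. I finish with the barriers at the level of the geometries themselves. The barrier in electronic energy above the separated molecules at B3LYP-D3(BJ)/def2-SVP in the gas phase for the cyanomethyl member, 3.2 kcal/mol, is lower than that for the phenoxy member, 7.3 kcal/mol.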